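Which bonds have to be made and which broken in `C[N+:5](=[NH:1])[NH-:6].[CH2:2]=[CH2:8]>>C[N:5]1[NH:1][CH2:2][CH2:8][NH:6]1`?

The step drawn here, read from left to right, is a 1,3-dipolar cycloaddition of an azimine to an alkene.

N1-C2 forms and N6-C8 forms. Of the drawn connections, none is lost outright: N1-N5 drops to a single bond, and C2-C8 drops to a single bond.

What are the two molecules on the left? One is `C[N+:5](=[NH:1])[NH-:6]`, a chain of three nitrogens, N1, N5 and N6. N5, in the middle, carries a methyl group and a formal positive charge; N6 carries one hydrogen and a formal negative charge; N1 carries one hydrogen. The other is ethene, `[CH2:2]=[CH2:8]`, whose C2 and C8 are methylene ends.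

What stands on the right? One molecule, `C[N:5]1[NH:1][CH2:2][CH2:8][NH:6]1`, a saturated five-membered ring of N1, C2, C8, N6 and N5, with three nitrogens in a row and no formal charge.

Each reaction energy is taken between the separate, relaxed molecules of the two sides; all energies are electronic energies in the gas phase; the geometries come from B3LYP-D3(BJ)/def2-SVP and stay the same at both levels.

This step's reaction energy is -33.0 kcal/mol at B3LYP-D3(BJ)/def2-SVP and -35.8 kcal/mol at ωB97M-V/def2-TZVP; that is a shift of -2.8 kcal/mol.

Over 232 counted steps of this class, the median shift is -1.5 kcal/mol, with eight of ten between -2.9 kcal/mol and -0.2 kcal/mol; this step, one of those counted, lies inside that span.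

As to a further step of the class, the class's rule gives its reaction energy at ωB97M-V/def2-TZVP as the one at B3LYP-D3(BJ)/def2-SVP less 1.5 kcal/mol, with a margin of 1.4 kcal/mol (how far the span above reaches from its median); that margin is on the change of level alone.

Worked on this step, -33.0 kcal/mol less 1.5 kcal/mol makes -34.5 kcal/mol; at ωB97M-V/def2-TZVP the calculation gives -35.8 kcal/mol; 1.3 kcal/mol apart, inside the margin.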